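Take the drawing first, and look at what sits on the reacting atoms: `CC/[CH:8]=[N+:9](/C)[O-:2].CC(C)[C:4]#[CH:6]>>CC[C@@H:8]1[N:9](C)[O:2][C:4](C(C)C)=[CH:6]1`. On the left, C8 carries an ethyl group and one hydrogen and is double-bonded to N9. N9 carries a methyl group and a formal positive charge, and O2, bonded to N9, carries the formal negative charge. In the partner, C4 bears an isopropyl group, and C6, at the other end of the triple bond, bears a hydrogen.

What must change? C8-C6 and O2-C4 are the new bonds, so a ring closes, with five atoms as drawn: C8, N9, O2, C4 and C6. C8-N9 drops to a single bond, and in the product C6-C4 is drawn as a double bond.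

As drawn, from left to right, this step is a 1,3-dipolar cycloaddition of a nitrone to an alkyne.

The saddle point and the minima on both sides were optimised at B3LYP-D3(BJ)/def2-SVP in the gas phase, and at the saddle point the reacting atoms form a ring of five atoms. Every other level here is a single point on those structures. So how high is the barrier at each level, and how far does each number lie from the one at the level of the geometry?

First the convention: unless something else is named, barriers are counted from the separated molecules and given in electronic energy, in the gas phase, at B3LYP-D3(BJ)/def2-SVP. On that footing, the calculation has a barrier of 8.3 kcal/mol in electronic energy above the separated molecules at B3LYP-D3(BJ)/def2-SVP in the gas phase. Now take the single points one functional at a time. The opening single point comes with a barrier of 14.8 kcal/mol in electronic energy above the separated molecules at B3LYP/6-31G(d)//B3LYP-D3(BJ)/def2-SVP in the gas phase. The next two levels use one functional with two basis sets. You meet a barrier of 13.0 kcal/mol in electronic energy above the separated molecules at M06-2X/6-311+G(d,p)//B3LYP-D3(BJ)/def2-SVP in the gas phase, and beside it stands a barrier of 14.7 kcal/mol in electronic energy above the separated molecules at M06-2X/def2-TZVP//B3LYP-D3(BJ)/def2-SVP in the gas phase. Next comes a barrier of 11.3 kcal/mol in electronic energy above the separated molecules at PBE0-D3(BJ)/def2-TZVP//B3LYP-D3(BJ)/def2-SVP in the gas phase. The list closes with a barrier of 15.6 kcal/mol in electronic energy above the separated molecules at ωB97X-D/def2-TZVP//B3LYP-D3(BJ)/def2-SVP in the gas phase.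

And the far end of the path, where does the product lie? For the structures' own level you have a reaction energy that comes to -51.0 kcal/mol in electronic energy between the separate, relaxed molecules of the two sides at B3LYP-D3(BJ)/def2-SVP in the gas phase. The single points, in the same order, start with a reaction energy that comes to -45.6 kcal/mol in electronic energy between the separate, relaxed molecules of the two sides at B3LYP/6-31G(d)//B3LYP-D3(BJ)/def2-SVP in the gas phase. Next you read a reaction energy that comes to -49.7 kcal/mol in electronic energy between the separate, relaxed molecules of the two sides at M06-2X/6-311+G(d,p)//B3LYP-D3(BJ)/def2-SVP in the gas phase. Its partner entry is a reaction energy that comes to -48.5 kcal/mol in electronic energy between the separate, relaxed molecules of the two sides at M06-2X/def2-TZVP//B3LYP-D3(BJ)/def2-SVP in the gas phase. Then comes a reaction energy that comes to -52.2 kcal/mol in electronic energy between the separate, relaxed molecules of the two sides at PBE0-D3(BJ)/def2-TZVP//B3LYP-D3(BJ)/def2-SVP in the gas phase. Last stands a reaction energy that comes to -49.2 kcal/mol in electronic energy between the separate, relaxed molecules of the two sides at ωB97X-D/def2-TZVP//B3LYP-D3(BJ)/def2-SVP in the gas phase.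

Now back to the barrier: what is the shift at each level, taken in that order? In electronic energy in the gas phase, the change from B3LYP-D3(BJ)/def2-SVP to B3LYP/6-31G(d)//B3LYP-D3(BJ)/def2-SVP raises the barrier, counted from the separated molecules, by 6.5 kcal/mol. Next, in electronic energy in the gas phase, the change from B3LYP-D3(BJ)/def2-SVP to M06-2X/6-311+G(d,p)//B3LYP-D3(BJ)/def2-SVP raises the barrier, counted from the separated molecules, by 4.7 kcal/mol. With the second basis set, in electronic energy in the gas phase, the change from B3LYP-D3(BJ)/def2-SVP to M06-2X/def2-TZVP//B3LYP-D3(BJ)/def2-SVP raises the barrier, counted from the separated molecules, by 6.4 kcal/mol. Then, in electronic energy in the gas phase, the change from B3LYP-D3(BJ)/def2-SVP to PBE0-D3(BJ)/def2-TZVP//B3LYP-D3(BJ)/def2-SVP raises the barrier, counted from the separated molecules, by 3.0 kcal/mol. Finally, in electronic energy in the gas phase, the change from B3LYP-D3(BJ)/def2-SVP to ωB97X-D/def2-TZVP//B3LYP-D3(BJ)/def2-SVP raises the barrier, counted from the separated molecules, by 7.3 kcal/mol.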